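Here is the molecule: `c12c(c(F)cc(CC)c2)nc(c(c1)-c1nc(C)no1)N1CCC(CC1)[NH:5][C@H:4]1[CH2:1][O:6][CH2:7][CH2:3][CH2:2]1`. Start at the ethyl group on the benzene half of the quinoline, pass the fluorine, and cross to the pyridine half, where a methyl oxadiazole sits on one carbon and a piperidine nitrogen on its neighbour. At the far carbon of the piperidine, N5 carries one hydrogen and links to C4 of the last ring, whose atoms run C4-C1-O6-C7-C3-C2 and back to C4. Those ring atoms are the moving part. No bond forms or breaks: this is a tetrahydropyran ring leaving its chair. N5 on C4 is axial in the starting chair. The path starts from this chair, which need not be the lower one. A neural network potential named OrbMol v2 supplied structures and energies.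

The forecaster took the ring as a cyclohexane with one carbon swapped for oxygen, and pictured the familiar road from chair over a half-chair-like crest to a twist-boat. The shorter carbon–oxygen bonds and the hydrogen-free O6 looked likely to make twisting around C1-O6 and O6-C7 a little cheaper than in the all-carbon ring. Axial N5 faced only one hydrogen on C3 and the lone pairs of O6 across the ring, a mild penalty that leaving the chair released, trimming both energies a little. A weak attraction between the N5 hydrogen and O6 was thought to steady the start and hand back part of that relief. The piperidine and quinoline lay far off and free to rotate, and they were given almost no say beyond the bulk of N5 itself. The twist-boat offered N5 a roomy pseudo-equatorial seat, which pointed to a slightly better end than for the unsubstituted ring. The forecaster settled on a modest crest and a clearly uphill end.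

Now to what the calculation found. The potential aims to copy ωB97M-V in def2-TZVPD. A chair lies at the start and a twist-boat at the end. Counting starts at the starting form, with gas-phase electronic energy, if nothing else is said. The path crosses a barrier of 9.7 kcal/mol in electronic energy. The barrier rests on one starting conformer. For the barrier in electronic energy the forecast came to 9.8 kcal/mol, 0.1 kcal/mol too high. The end lies 4.8 kcal/mol above the start in electronic energy. The forecast of 5.0 kcal/mol for end minus start in electronic energy proved 0.2 kcal/mol too high. The ring then faces a barrier of 4.9 kcal/mol in electronic energy for the way back. Counting vibrations gives a barrier of 9.8 kcal/mol in free energy at 298 K, Grimme's treatment of low modes. In free energy at 298 K the end lies at 4.4 kcal/mol against the start. At the transition state the ring's puckering amplitude comes to 0.59 Å; it is 0.57 Å in the chair and 0.78 Å in the twist-boat. Other ways out of this chair, and the other chair, were not computed.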